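The reactant `N[CH:6](O)[C:3](O)(C[CH:9]=[O:1])[OH:7]` carries its reacting atoms close to one another. C3 holds two hydroxyl groups, one of them O7-H7, and is joined on one side to C6 and on the other to a methylene group. C6 bears an amino group and a hydroxyl group. The methylene group leads on to the aldehyde carbon C9, which is doubly bonded to O1. In the product `N[CH:6](O)[CH:9](C[C:3](O)=[O:7])[OH:1]` the carbon C6 with its two substituents stands on C9, O1 has become a hydroxyl oxygen that holds the former H7, and C3 has become the carbon of a carboxylic acid group.

Reading the two drawings against each other gives the list of changes. C6-C3 breaks and C6-C9 forms, so the carbon C6 moves across the methylene bridge. O7-H7 breaks and O1-H7 forms, so the hydrogen moves between the two oxygen atoms. C3-O7 rises to a double bond, and C9-O1 drops to a single bond. The reacting atoms form a ring of six atoms at the transition state.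

Several things remain open. How long are the four forming and breaking bonds at the start of the stretch in which they change, and what is the energy there? Where on that stretch does the transition state lie? Does the transfer of the hydrogen keep pace with the cleavage at C6? How high is the barrier?

Two conventions apply throughout: by bond order is meant the Wiberg bond order in the IAO basis, and the level is B3LYP-D3(BJ)/def2-SVP in the gas phase and the energies are given in electronic energy, unless something else is named; a barrier is counted from the minimum at the reactant end of the path.

The place to begin is the reactant end of the stretch, with attention to the two distances from C6 and the two distances from H7. In the calculation, at 1% of the stretch of the path in which the bonds change the electronic energy at B3LYP-D3(BJ)/def2-SVP in the gas phase is 35.3 kcal/mol above the minimum at the reactant end of the path, with C6-C9 at 2.73 Å (bond order 0.01), O1-H7 at 1.80 Å (0.08), C6-C3 at 1.90 Å (0.75), O7-H7 at 0.97 Å (0.78).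

The next thing to look at is the top of the profile, and the same four bonds there. As to its position, the transition state comes at 39% of the stretch of the path in which the bonds change. For the optimised saddle point, at 39% of the stretch of the path in which the bonds change the electronic energy at B3LYP-D3(BJ)/def2-SVP in the gas phase is 57.8 kcal/mol above the minimum at the reactant end of the path, with C6-C9 at 2.36 Å (bond order 0.28), O1-H7 at 1.57 Å (0.19), C6-C3 at 2.33 Å (0.27), O7-H7 at 1.03 Å (0.66).

The carbon migration and the hydrogen transfer share one ring, which raises the question of their sequence. For the cleavage at C6 and the arrival of the hydrogen at the aldehyde oxygen, along the path O1-H7 lags behind C6-C3. For the two bonds of the hydrogen itself, along the path O7-H7 and O1-H7 change together.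

There remains the height of the profile. The path's own top corresponds to a barrier in electronic energy above the minimum at the reactant end of the path at B3LYP-D3(BJ)/def2-SVP in the gas phase that comes to 57.8 kcal/mol. A single-point evaluation on the same geometries yields a barrier in electronic energy above the minimum at the reactant end of the path at ωB97M-V/def2-TZVP//B3LYP-D3(BJ)/def2-SVP in the gas phase that comes to 64.9 kcal/mol.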